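Student: If a paper quotes a barrier for this rearrangement, how much does that number depend on the level it was taken at?

Tutor: Let us begin with the molecule itself, `C/[CH:3]=[C:2](/C)[C:5](=O)[O:6]N`. C3 is an alkene carbon that carries a methyl group and a hydrogen. Its partner C2 carries another methyl group and the carbonyl carbon C5. C5 in turn holds the carbonyl oxygen and O6, and O6 bears the amino group. In the product, `C[CH:3]([O:6]N)[C:2](C)=[C:5]=O`, O6 with its amino group sits on C3. So the C3-O6 bond forms and the C5-O6 bond breaks. The C2-C3 bond drops to a single bond, and the C5-C2 bond rises to a double bond, which leaves a ketene unit at C5. At the saddle point the reacting atoms C2, C3, C5 and O6 form a ring of four atoms.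

The saddle point and the minima on both sides of it were optimised at B3LYP-D3(BJ)/def2-SVP; every other level is a single point on those structures. Two things are open. How high is the climb? And what happens to the number when the level is changed?

A word on conventions comes before any energy: unless something else is named, an energy here is an electronic energy at B3LYP-D3(BJ)/def2-SVP in the gas phase, and a barrier is counted from the minimum at the reactant end of the path.

Take the shifts one level at a time, starting with the neighbour that keeps the basis set: going from B3LYP-D3(BJ)/def2-SVP to B3LYP/def2-SVP//B3LYP-D3(BJ)/def2-SVP, in electronic energy in the gas phase, moves the barrier, counted from the minimum at the reactant end of the path, by 0.5 kcal/mol, which counts as about the same. Next comes the remaining level: going from B3LYP-D3(BJ)/def2-SVP to ωB97M-V/def2-TZVP//B3LYP-D3(BJ)/def2-SVP, in electronic energy in the gas phase, raises the barrier, counted from the minimum at the reactant end of the path, by 2.1 kcal/mol.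

Now for the barriers themselves, in the same order of levels: with the saddle point and the minima on both sides kept as optimised at B3LYP-D3(BJ)/def2-SVP, the barrier in electronic energy above the minimum at the reactant end of the path in the gas phase comes to 57.1 kcal/mol at B3LYP-D3(BJ)/def2-SVP, 57.6 kcal/mol at B3LYP/def2-SVP and 59.1 kcal/mol at ωB97M-V/def2-TZVP.

The reaction energies go through the same sequence. At the geometry's own level the step has a reaction energy of 23.6 kcal/mol in electronic energy between the minima at the two ends of the path at B3LYP-D3(BJ)/def2-SVP in the gas phase. The second level yields a reaction energy of 24.5 kcal/mol in electronic energy between the minima at the two ends of the path at B3LYP/def2-SVP//B3LYP-D3(BJ)/def2-SVP in the gas phase. The third level comes with a reaction energy of 22.7 kcal/mol in electronic energy between the minima at the two ends of the path at ωB97M-V/def2-TZVP//B3LYP-D3(BJ)/def2-SVP in the gas phase.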